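`[CH2:1]=[CH:4][CH:3]=[CH2:2].O=[N+]([O-])[C:9]#[C:7]C(F)(F)F`

We begin with the ring of six reacting atoms at the saddle point, C1, C4, C3, C2, C7 and C9, and for that we need the step on the board: `[CH2:1]=[CH:4][CH:3]=[CH2:2].O=[N+]([O-])[C:9]#[C:7]C(F)(F)F>>O=[N+]([O-])[C:9]1=[C:7](C(F)(F)F)[CH2:2][CH:3]=[CH:4][CH2:1]1`.

The step drawn here, read from left to right, is a Diels-Alder reaction with an alkyne as the dienophile.

Let us read the structures. On the left, the four-carbon chain runs C1, C4, C3, C2, with a double bond at each end. Its two methylene ends, C1 and C2, are the atoms that gain a new bond to the alkyne carbons. C9 carries the nitro group and C7 carries the trifluoromethyl group. C1-C9 forms and C2-C7 forms, which makes two new bonds. C4-C3 rises to a double bond. C1-C4 drops to a single bond, and C3-C2 drops to a single bond. C9-C7 is drawn triple on the left and double on the right, where it stands in the new ring with both groups still in place.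

We optimise the saddle point and the minima on both sides at B3LYP-D3(BJ)/def2-SVP. Every other level here is a single point on those geometries, and we have two of them on the board: M06-2X/6-31G(d) and PBE0-D3(BJ)/def2-SVP. So what is open? How high is the barrier at each level? How far does the number differ from level to level?

One convention comes ahead of any number: what follows is electronic energy at B3LYP-D3(BJ)/def2-SVP in the gas phase, with each barrier counted from the separated molecules, wherever nothing else is named.

We take the shifts ahead of the barriers themselves, and we start with the first single point on our list. With B3LYP-D3(BJ)/def2-SVP as the reference, M06-2X/6-31G(d)//B3LYP-D3(BJ)/def2-SVP gives a barrier, counted from the separated molecules, that is 1.9 kcal/mol higher, in electronic energy in the gas phase. Now the second single point. With B3LYP-D3(BJ)/def2-SVP as the reference, PBE0-D3(BJ)/def2-SVP//B3LYP-D3(BJ)/def2-SVP moves the barrier, counted from the separated molecules, by no more than 0.5 kcal/mol, in electronic energy in the gas phase: the two values count as about the same.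

With the shifts on the board, we write up the barriers themselves, with the geometry's own level at the head of the line. The barrier in electronic energy above the separated molecules in the gas phase, always with the saddle point and the minima on both sides as optimised at B3LYP-D3(BJ)/def2-SVP, comes to 3.3 kcal/mol at B3LYP-D3(BJ)/def2-SVP, 5.2 kcal/mol at M06-2X/6-31G(d) and 2.8 kcal/mol at PBE0-D3(BJ)/def2-SVP.

Now the reaction energies, in the same order of levels. For the whole step we write down a -87.1 kcal/mol reaction energy in electronic energy between the separate, relaxed molecules of the two sides at B3LYP-D3(BJ)/def2-SVP in the gas phase. The next line on the board carries a -91.7 kcal/mol reaction energy in electronic energy between the separate, relaxed molecules of the two sides at M06-2X/6-31G(d)//B3LYP-D3(BJ)/def2-SVP in the gas phase. The third line holds a -97.2 kcal/mol reaction energy in electronic energy between the separate, relaxed molecules of the two sides at PBE0-D3(BJ)/def2-SVP//B3LYP-D3(BJ)/def2-SVP in the gas phase. Outside that comparison, ωB97M-V/def2-TZVP, which benchmarks usually find more accurate, gives this step a barrier of 8.4 kcal/mol and a reaction energy of -86.5 kcal/mol on the same geometries.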